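`FC(F)(F)[C:8]1=[CH:9][C@H:2]2O[C@@H:3]1[CH:1]=[CH:7]2`

How much does the barrier of this step depend on the level of theory, when the structures stay as they are?

Start with the drawing. The trifluoromethyl group sits on C8, one of the reacting atoms, and C8 carries a double bond to C9, which bears a hydrogen. Each of these two carbons is tied to a bridgehead: C8 to C3, C9 to C2. C2 and C3 each bear a hydrogen and share a bridging oxygen, and on the other side C1 and C7 hold another double bond between them, with C1 on C3 and C7 on C2.

The step as drawn is `FC(F)(F)[C:8]1=[CH:9][C@H:2]2O[C@@H:3]1[CH:1]=[CH:7]2>>FC(F)(F)[C:8]#[CH:9].o1[cH:2][cH:7][cH:1][cH:3]1`. As drawn, from left to right, this step is a retro-Diels-Alder loss of an alkyne from a 7-oxanorbornadiene to a furan.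

Read it bond by bond. C2-C9 breaks and C3-C8 breaks. C8-C9 becomes a triple bond. In the remaining ring, C2-C7 rises to a double bond, C1-C3 rises to a double bond, and C7-C1 drops to a single bond, while the bridging oxygen stays on C2 and C3.

The saddle point and the minima on both sides were optimised at B3LYP-D3(BJ)/def2-SVP. Every other level here is a single point on those same structures. So two questions stay open. What does each change of level do to the barrier? And what does it do to the energy between the two sides?

A word on the counting before any number: barriers are counted from the reactant at its lowest located minimum; unless something else is named they are given in electronic energy, in the gas phase, at B3LYP-D3(BJ)/def2-SVP.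

Take the basis set to begin with, and keep the functional of the geometry's own level. Set against B3LYP-D3(BJ)/def2-SVP, B3LYP-D3(BJ)/6-31G(d)//B3LYP-D3(BJ)/def2-SVP raises the barrier, counted from the reactant at its lowest located minimum, by 1.3 kcal/mol, both in electronic energy in the gas phase. Now change the functional and return to the basis set of the geometry's own level. Set against B3LYP-D3(BJ)/def2-SVP, PBE0-D3(BJ)/def2-SVP//B3LYP-D3(BJ)/def2-SVP raises the barrier, counted from the reactant at its lowest located minimum, by 5.6 kcal/mol, both in electronic energy in the gas phase. Stay with that functional and change the basis set. Set against B3LYP-D3(BJ)/def2-SVP, PBE0-D3(BJ)/def2-TZVP//B3LYP-D3(BJ)/def2-SVP raises the barrier, counted from the reactant at its lowest located minimum, by 4.6 kcal/mol, both in electronic energy in the gas phase. One functional remains, on the basis set of the geometry's own level. Set against B3LYP-D3(BJ)/def2-SVP, ωB97X-D/def2-SVP//B3LYP-D3(BJ)/def2-SVP raises the barrier, counted from the reactant at its lowest located minimum, by 7.1 kcal/mol, both in electronic energy in the gas phase.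

With the shifts in hand, here are the barriers themselves, in the same order of levels, with the geometry's own level at the head. Keeping the structures of the saddle point and of the minima on both sides as B3LYP-D3(BJ)/def2-SVP gave them, the barrier in electronic energy above the reactant at its lowest located minimum in the gas phase is 35.4 kcal/mol at B3LYP-D3(BJ)/def2-SVP, 36.7 kcal/mol at B3LYP-D3(BJ)/6-31G(d), 41.0 kcal/mol at PBE0-D3(BJ)/def2-SVP, 40.1 kcal/mol at PBE0-D3(BJ)/def2-TZVP and 42.6 kcal/mol at ωB97X-D/def2-SVP.

Now the other question: the energy between the reactant and the two separate products, the alkyne and the furan, level by level in the same order. The calculation arrives at a reaction energy of 19.2 kcal/mol in electronic energy between the separate, relaxed molecules of the two sides at B3LYP-D3(BJ)/def2-SVP in the gas phase to begin with. Next stands a reaction energy of 21.6 kcal/mol in electronic energy between the separate, relaxed molecules of the two sides at B3LYP-D3(BJ)/6-31G(d)//B3LYP-D3(BJ)/def2-SVP in the gas phase. The third entry is a reaction energy of 28.2 kcal/mol in electronic energy between the separate, relaxed molecules of the two sides at PBE0-D3(BJ)/def2-SVP//B3LYP-D3(BJ)/def2-SVP in the gas phase. After that stands a reaction energy of 24.6 kcal/mol in electronic energy between the separate, relaxed molecules of the two sides at PBE0-D3(BJ)/def2-TZVP//B3LYP-D3(BJ)/def2-SVP in the gas phase. The series closes on a reaction energy of 24.1 kcal/mol in electronic energy between the separate, relaxed molecules of the two sides at ωB97X-D/def2-SVP//B3LYP-D3(BJ)/def2-SVP in the gas phase.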